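I start with the drawing: `C/[CH:4]=[CH:6]/CC#N.Fc1c(F)c(F)c([C:10](=[O:5])[O:8][OH:7])c(F)c1F>>C[C@@H:4]1[C@@H:6](CC#N)[O:7]1.Fc1c(F)c(F)c([C:10]([OH:5])=[O:8])c(F)c1F`. C4 carries a methyl group. C6 carries a methylene group, and that methylene holds the cyano group. C4 and C6 share the double bond, and each also keeps one hydrogen. In the second molecule, H7 sits on O7, O7 sits on O8, and O8 sits on C10. C10 also holds O5 by a double bond, and it stands on a ring with five fluorine atoms.

Now I commit to the bond changes. C4-O7 forms. C6-O7 forms. The product therefore holds a ring of three atoms. C4-C6 drops to a single bond. O7-O8 breaks. O7-H7 breaks, and H7-O5 forms. C10-O5 drops to a single bond, and O8-C10 rises to a double bond. That accounts for the drawn structures on both sides.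

As drawn, from left to right, this step is an epoxidation of an alkene by a peracid (the Prilezhaev reaction).

The drawing gives me no energy, so I set down what is open. How high is the barrier? How far does that number differ from one level to another? What about the reaction energy?

The saddle point and the minima on both sides were optimised at B3LYP-D3(BJ)/def2-SVP. The levels B3LYP-D3(BJ)/6-31G(d) and M06-2X/6-31G(d) are single points on those structures. What follows is electronic energy at B3LYP-D3(BJ)/def2-SVP in the gas phase wherever nothing else is named, with each barrier counted from the separated molecules.

I take the shifts before any barrier. I begin with the change of basis set alone. With B3LYP-D3(BJ)/def2-SVP as the reference, B3LYP-D3(BJ)/6-31G(d)//B3LYP-D3(BJ)/def2-SVP gives a barrier, counted from the separated molecules, that is 1.6 kcal/mol lower, in electronic energy in the gas phase. Next I change the functional name as well and stay with that second basis set. With B3LYP-D3(BJ)/def2-SVP as the reference, M06-2X/6-31G(d)//B3LYP-D3(BJ)/def2-SVP gives a barrier, counted from the separated molecules, that is 13.0 kcal/mol higher, in electronic energy in the gas phase.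

Now I write down the barriers themselves, in the same order of levels. Keeping the structures of the saddle point and of the minima on both sides as B3LYP-D3(BJ)/def2-SVP gave them, the barrier in electronic energy above the separated molecules in the gas phase is 9.7 kcal/mol at B3LYP-D3(BJ)/def2-SVP, 8.1 kcal/mol at B3LYP-D3(BJ)/6-31G(d) and 22.7 kcal/mol at M06-2X/6-31G(d).

One question remains, the energy between the two ends of the step. I begin with the level of the geometries, where the calculation gives a -51.2 kcal/mol reaction energy in electronic energy between the separate, relaxed molecules of the two sides at B3LYP-D3(BJ)/def2-SVP in the gas phase. Next comes a -49.3 kcal/mol reaction energy in electronic energy between the separate, relaxed molecules of the two sides at B3LYP-D3(BJ)/6-31G(d)//B3LYP-D3(BJ)/def2-SVP in the gas phase. Then I write down a -56.8 kcal/mol reaction energy in electronic energy between the separate, relaxed molecules of the two sides at M06-2X/6-31G(d)//B3LYP-D3(BJ)/def2-SVP in the gas phase. Outside that comparison, ωB97M-V/def2-TZVP, which benchmarks usually find more accurate, gives this step a barrier of 20.6 kcal/mol on the same geometries. ωB97M-V/def2-TZVP also gives this step a reaction energy of -52.7 kcal/mol, though there it is not clearly the better level.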